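Which bonds does this step change, and what barrier does the calculation give for it? The step reads `C/[N+:6]([CH2-:8])=[CH:7]/C#N.CO[C:4](C)=[CH2:9]>>CO[C@@:4]1(C)[CH2:8][N:6](C)[C@@H:7](C#N)[CH2:9]1`. The step drawn here, read from left to right, is a 1,3-dipolar cycloaddition of an azomethine ylide to an alkene. The azomethine ylide `[CH2-:8]/[N+:6](C)=[CH:7]\C#N` has a methyl group on N6, which carries a positive formal charge and is bonded to two further carbons. One is C8, a methylene end with a negative formal charge. The other is C7, which is double-bonded to N6 and carries one hydrogen and the cyano group. The alkene `[CH2:9]=[C:4](C)OC` has a methylene end, C9, double-bonded to C4, and C4 carries a methoxy group and a methyl group. Two bonds form: C7-C9 forms between the cyano-bearing carbon and the methylene end of the alkene, and C8-C4 forms between the methylene end of the ylide and the carbon with the methoxy and methyl groups. C9-C4 and N6-C7 each drop to a single bond. The product `CO[C@:4]1(C)[CH2:9][C@H:7](C#N)[N:6](C)[CH2:8]1` is a neutral pyrrolidine, whose five-membered ring runs N6, C7, C9, C4, C8, with C4 and C7 as stereocentres. Nothing was optimised in a solvent model: the gas-phase geometries are kept, and the energy in such a model is computed on them as they are; the barriers told here are electronic energies, all at B3LYP-D3(BJ)/def2-SVP; every barrier is taken from the separated molecules. For this step a barrier of 5.8 kcal/mol in the gas phase stands beside one of 7.7 kcal/mol in a conductor-like polarizable continuum model of toluene, a shift of +1.9 kcal/mol with the change of medium. Looking at all 112 counted steps of this class, the median shift of the barrier is +1.3 kcal/mol; eight of ten lie between +1.0 kcal/mol and +1.9 kcal/mol; this step is one of the counted; it lies at the upper edge of that span. As for a further step of this class, its barrier in the gas phase plus 1.3 kcal/mol stands for the one in the conductor-like model of toluene, the margin being 0.6 kcal/mol, the farthest that the span runs from its median; the margin takes up the spread of the shift: how near a continuum model comes to a real solvent is another matter. This step's barrier by the rule is 5.8 kcal/mol plus 1.3 kcal/mol, which is 7.1 kcal/mol; in the conductor-like model of toluene the calculation finds 7.7 kcal/mol, a distance of 0.6 kcal/mol, inside the margin; had nothing been added, 1.9 kcal/mol would lie between the two.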